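Notes to self on the ring closure between `CC(C)(C)OC(=O)C=[N+]=[N-]` and `C#CBr`, labelled as `CC(C)(C)OC(=O)[CH:8]=[N+:7]=[N-:3].Br[C:9]#[CH:5]>>CC(C)(C)OC(=O)[C@@H:8]1[N:7]=[N:3][C:9](Br)=[CH:5]1`.

Start with what sits where. In `CC(C)(C)OC(=O)[CH:8]=[N+:7]=[N-:3]` the reacting chain is C8, N7, N3. C8 carries one hydrogen and is bonded to the carbonyl carbon of the tert-butyl ester group. N7 is drawn with the positive formal charge, and the terminal N3 with the negative one. In `Br[C:9]#[CH:5]` the triple bond joins C9 and C5. C9 carries the bromine, C5 carries the hydrogen.

Now the product, `CC(C)(C)OC(=O)[C@@H:8]1[N:7]=[N:3][C:9](Br)=[CH:5]1`. The ring as drawn has five members: C8, N7, N3, C9, C5. Two bonds form. C8-C5 forms, which links the ester-bearing carbon to the hydrogen-bearing end of the alkyne. N3-C9 forms, which links the terminal nitrogen to the bromine-bearing carbon. The C8-N7 bond drops to a single bond. The alkyne bond C5-C9 is drawn triple on the left and double on the right. N7-N3 is drawn double on both sides, so I leave it alone. The formal charges on N7 and N3 are gone in the product, and C8 has become a stereocentre with four different neighbours.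

The reacting atoms form a ring of five atoms at the transition state, and the calculation tags the ester carbonyl group there as s-trans to the reacting C8-N7 double bond.

Questions to carry along the path. Does the ring close in a single pass, or is there a stop on the way? Where along the bond changes does the transition state lie? How long are the two new bonds there, and what bond orders do they have? How high is the barrier?

Conventions, so I read the numbers properly later: the bond orders are of Wiberg's kind, in the IAO basis and the charges are IAO charges. For energies, unless something else is named, an energy here is an electronic energy at B3LYP-D3(BJ)/def2-SVP in the gas phase, and a barrier is counted from the complex of the two partners.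

On the question of a stop, the path runs in one stage.

Look at the reactant end of the path, and there at the two gaps that have to close, from C8 to C5 and from N3 to C9. In the calculation, at 1% of the stretch of the path in which the bonds change the electronic energy at B3LYP-D3(BJ)/def2-SVP in the gas phase is 11.6 kcal/mol above the complex of the two partners, with C8-C5 at 2.57 Å (bond order 0.06), N3-C9 at 2.63 Å (0.05).

Next thing to look at: the same two distances and their bond orders at the top of the energy profile. The computed path says at 31% of that stretch the energy is 20.3 kcal/mol, with C8-C5 at 2.22 Å (bond order 0.31), N3-C9 at 2.32 Å (0.25). As for its position, judged by how far the bond changes have come, the transition state is early.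

For each new bond it is also worth noting where its own midpoint of change lies. For the carbon-carbon one, C8-C5 reaches half of its change at 44% of the stretch of the path in which the bonds change. For the nitrogen-carbon one, N3-C9 reaches half of its change at 54% of that stretch.

Last, the height. The path itself has a barrier in electronic energy above the complex of the two partners at B3LYP-D3(BJ)/def2-SVP in the gas phase that comes to 20.3 kcal/mol. A single-point energy on the same geometries yields a barrier in electronic energy above the complex of the two partners at ωB97M-V/def2-TZVP//B3LYP-D3(BJ)/def2-SVP in the gas phase that comes to 22.2 kcal/mol.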